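Take nothing on trust, and start with what the drawing shows at the reactant end of the path, where every bond still stands as drawn on the left. The reaction as drawn is `FC(F)(F)c1ccc(C2([S@@H+:3][SiH2-:4])CC2)cc1>>FC(F)(F)c1ccc(C2([S:3][SiH3:4])CC2)cc1`.

The step drawn here, read from left to right, is a shift of a hydrogen from sulfur to silicon in the Lewis adduct of a silylene with a single thiol molecule, the second half of the insertion into the S-H bond, computed in the gas phase.

On the left, S3 carries three bonds: one to H3, one to Si4 and one to a carbon of the three-membered ring. That ring carbon also holds a benzene ring, and the trifluoromethyl group stands para to it. S3 bears a formal positive charge and Si4 a formal negative charge. Si4 holds two hydrogens of its own besides its bond to S3. On the right, both formal charges are gone: S3 has two bonds, to the ring carbon and to Si4, and Si4 holds three hydrogens, the former H3 among them. Read off the two drawings, S3-H3 breaks and Si4-H3 forms. The three-membered ring, the benzene ring and the trifluoromethyl group stand alike on both sides.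

A drawing gives no energy and no distance. It is silent on how high the path climbs, on where the saddle point lies and on where H3 stands along the way. Those have to come from the calculation. The level is B3LYP-D3(BJ)/def2-SVP in the gas phase, the energies are given in electronic energy and a barrier is counted from the minimum at the reactant end of the path, unless something else is named. Bond orders are Wiberg bond orders in the IAO basis and charges are IAO charges.

Start with H3, held between S3 and Si4. How far does it stand from each of them on the way up? The point at 49% of the stretch of the path in which the bonds change has an electronic energy at B3LYP-D3(BJ)/def2-SVP in the gas phase of 12.4 kcal/mol above the minimum at the reactant end of the path, with 1.76 Å for Si4-H3 (bond order 0.38), 1.50 Å for S3-H3 (0.59).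

Now the saddle point itself. Where does the transition state lie? The transition state comes at 59% of the stretch of the path in which the bonds change. And how high does it stand? The calculation gives a barrier of 12.7 kcal/mol in electronic energy above the minimum at the reactant end of the path at B3LYP-D3(BJ)/def2-SVP in the gas phase. Beside it stands a barrier of 17.0 kcal/mol in electronic energy above the minimum at the reactant end of the path at ωB97M-V/def2-TZVP//B3LYP-D3(BJ)/def2-SVP in the gas phase. How far have S3-H3 and Si4-H3 gone by then, taken as a pair? At the transition state the two forming and breaking bonds stand, on average, at 56% of their change in bond order; under 40% counts as early and over 60% as late, so it is central; the per cent of the stretch measures something else, the place on the way. The path has a single stage.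

Now H3 again, with S3 and Si4 on either side. What are the two distances on the far side of the saddle point? The point at 71% of the stretch of the path in which the bonds change has an electronic energy at B3LYP-D3(BJ)/def2-SVP in the gas phase of 12.0 kcal/mol above the minimum at the reactant end of the path, with 1.58 Å for Si4-H3 (bond order 0.67), 1.74 Å for S3-H3 (0.30). The point at 71% of that stretch is not the path's end: its energy stands 58.9 kcal/mol above the minimum at the product end of the path. In the calculation, the step has a -46.9 kcal/mol reaction energy in electronic energy between the minima at the two ends of the path at B3LYP-D3(BJ)/def2-SVP in the gas phase.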